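Question: for the step `O=[N+]([O-])c1cccc([C:4](=[CH:11]/[CH:10]=[CH2:2])/[CH:6]=[CH:1]\[CH3:5])c1>>O=[N+]([O-])c1cccc([C:4](/[CH:11]=[CH:10]\[CH3:2])=[CH:6]/[CH:1]=[CH2:5])c1`, how far does the barrier differ from one level of theory to another when the structures stay as they are?

H5-C2 has to form and H5-C5 has to break. H5 starts on the methyl carbon C5 and ends on C2, the terminal carbon at the other end of the chain C5, C1, C6, C4, C11, C10, C2, which counts seven carbon atoms. The double bonds have to shift along that chain as well: C1-C5, C6-C4 and C11-C10 each rise to a double bond, while C1-C6, C4-C11 and C10-C2 each drop to a single bond. The nitrophenyl group stands on C4, the middle atom of the chain, and its own bonds are drawn alike on both sides. Take the labels away and the two sides are one molecule: `C=C/C=C(\C=C/C)c1cccc([N+](=O)[O-])c1` on the left, `C=C/C=C(\C=C/C)c1cccc([N+](=O)[O-])c1` on the right. As drawn, from left to right, this step is a [1,7]-sigmatropic hydrogen shift.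

The saddle point and the minima on both sides were optimised at B3LYP-D3(BJ)/def2-SVP in the gas phase, and every other level is a single point on those geometries. How high is the barrier at the level of the geometry? What does each other level do to that number? And what reaction energy does each level give between two sides that are drawn alike? The level is B3LYP-D3(BJ)/def2-SVP in the gas phase and the energies are given in electronic energy, unless something else is named; a barrier is counted from the reactant at its lowest located minimum.

Take the shifts in the order of the names: the geometry's functional with two other basis sets, then a second functional with two basis sets. Here is the first of the other basis sets. In electronic energy in the gas phase, the change from B3LYP-D3(BJ)/def2-SVP to B3LYP-D3(BJ)/6-31G(d)//B3LYP-D3(BJ)/def2-SVP raises the barrier, counted from the reactant at its lowest located minimum, by 1.1 kcal/mol. Now the second of them. In electronic energy in the gas phase, the change from B3LYP-D3(BJ)/def2-SVP to B3LYP-D3(BJ)/def2-TZVP//B3LYP-D3(BJ)/def2-SVP raises the barrier, counted from the reactant at its lowest located minimum, by 1.8 kcal/mol. Next comes the second functional, with the basis set of the geometry. In electronic energy in the gas phase, the change from B3LYP-D3(BJ)/def2-SVP to ωB97X-D/def2-SVP//B3LYP-D3(BJ)/def2-SVP raises the barrier, counted from the reactant at its lowest located minimum, by 2.5 kcal/mol. The remaining level pairs that second functional with the triple-zeta basis set. In electronic energy in the gas phase, the change from B3LYP-D3(BJ)/def2-SVP to ωB97X-D/def2-TZVP//B3LYP-D3(BJ)/def2-SVP raises the barrier, counted from the reactant at its lowest located minimum, by 4.2 kcal/mol.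

Now the barriers themselves, in the same order of levels, with the level of the geometry at the head. Keeping the structures of the saddle point and of the minima on both sides as B3LYP-D3(BJ)/def2-SVP gave them, the barrier in electronic energy above the reactant at its lowest located minimum in the gas phase is 21.0 kcal/mol at B3LYP-D3(BJ)/def2-SVP, 22.1 kcal/mol at B3LYP-D3(BJ)/6-31G(d), 22.8 kcal/mol at B3LYP-D3(BJ)/def2-TZVP, 23.5 kcal/mol at ωB97X-D/def2-SVP and 25.2 kcal/mol at ωB97X-D/def2-TZVP.

The reaction energies remain. The level of the geometry has a 0.0 kcal/mol reaction energy in electronic energy between the separate, relaxed molecules of the two sides at B3LYP-D3(BJ)/def2-SVP in the gas phase. Next stand a 0.0 kcal/mol reaction energy in electronic energy between the separate, relaxed molecules of the two sides at B3LYP-D3(BJ)/6-31G(d)//B3LYP-D3(BJ)/def2-SVP in the gas phase and a 0.0 kcal/mol reaction energy in electronic energy between the separate, relaxed molecules of the two sides at B3LYP-D3(BJ)/def2-TZVP//B3LYP-D3(BJ)/def2-SVP in the gas phase. The row closes with a 0.0 kcal/mol reaction energy in electronic energy between the separate, relaxed molecules of the two sides at ωB97X-D/def2-SVP//B3LYP-D3(BJ)/def2-SVP in the gas phase and a 0.0 kcal/mol reaction energy in electronic energy between the separate, relaxed molecules of the two sides at ωB97X-D/def2-TZVP//B3LYP-D3(BJ)/def2-SVP in the gas phase.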